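`N#CC[C@H:7]1[CH2:6][O:9][C:4]1=O>>N#CC[CH:7]=[CH2:6].O=[C:4]=[O:9]`

`O=[C:4]1[O:9][CH2:6][C@@H:7]1c1ncco1>>O=[C:4]=[O:9].c1coc([CH:7]=[CH2:6])n1`

Read from left to right, both reactions drawn here are of one class: each is a loss of carbon dioxide from a beta-lactone ([2+2] cycloreversion to an alkene).

The cyanomethyl member and the oxazol-2-yl member share one core: each reactant is a beta-lactone, a four-membered ring of three carbons and one oxygen. The ring runs from C4 through O9, C6 and C7 and back to C4. C4 is the carbonyl carbon, C6 is a methylene carbon, and C7 carries one hydrogen and the substituent. In both members two ring bonds break, C7-C4 and C6-O9, and the drawing shows no bond forming between atoms previously unbonded. Each of the two ring bonds that remain rises to a double bond: C7-C6 and O9-C4. The one group that is changed sits on C7, an atom that loses a bond. In the cyanomethyl member it is a methylene carbon bearing a cyano group. In the oxazol-2-yl member it is a five-membered ring containing one nitrogen and one oxygen, attached through the ring carbon between those two atoms. Both reactions give carbon dioxide, built from C4, O9 and the carbonyl oxygen, and an alkene whose double bond joins C7 and C6, with the group still on C7.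

At 1.0 kcal/mol or less a gap counts as too close to call; all barriers here are electronic energies in the gas phase; a barrier means, for both members, the height above the reactant at its lowest located minimum; each structure is the one optimised at B3LYP-D3(BJ)/def2-SVP, whatever the level of its energy.

The barriers at B3LYP-D3(BJ)/def2-SVP are 40.3 kcal/mol for the cyanomethyl member and 36.9 kcal/mol for the oxazol-2-yl member, a gap of 3.4 kcal/mol with the oxazol-2-yl member as the lower.

The cyanomethyl member comes to a barrier of 44.3 kcal/mol at ωB97M-V/def2-TZVP, the oxazol-2-yl member to one of 40.8 kcal/mol, a gap of 3.5 kcal/mol with the oxazol-2-yl member as the lower.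

Between B3LYP-D3(BJ)/def2-SVP and ωB97M-V/def2-TZVP the two barriers move by +4.0 kcal/mol (the cyanomethyl member) and +3.9 kcal/mol (the oxazol-2-yl member); taken as the oxazol-2-yl member's barrier less the cyanomethyl member's, the gap is -3.4 kcal/mol at B3LYP-D3(BJ)/def2-SVP and -3.5 kcal/mol at ωB97M-V/def2-TZVP, a move of 0.1 kcal/mol.

Across 196 counted pairs of 106 reactions in this class, the sizes of the moves have these medians: 6.1 kcal/mol for a barrier, 0.8 kcal/mol for a gap; for eight of ten gaps the move is 2.0 kcal/mol or less; where the gap is called at B3LYP-D3(BJ)/def2-SVP, in 151 pairs, the order holds at ωB97M-V/def2-TZVP in 119, turns in 4 and is too close to call in 28; this pair is among those counted.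

Should a further pair of this class come up, the gap at B3LYP-D3(BJ)/def2-SVP stands for the gap at ωB97M-V/def2-TZVP, give or take 2.0 kcal/mol in eight cases of ten; the barriers themselves move at least twice as far: 6.1 kcal/mol in the median against 0.8 kcal/mol; the 2.0 kcal/mol comes from the spread of the gaps' moves and says nothing of the error of either level.

With 0.1 kcal/mol, the move of this pair's gap lies within the allowance of 2.0 kcal/mol; the oxazol-2-yl member has the lower barrier at B3LYP-D3(BJ)/def2-SVP and at ωB97M-V/def2-TZVP alike: the order holds.

How often such an estimate holds was counted on some computed cases of the class; for further cases it may hold less often.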